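I start with what is drawn. The bromo member is `Br[C:3]([CH:6]=[CH2:4])=[CH2:7].CC/[CH:5]=[N:1]/C>>CC[C@H:5]1[CH2:7][C:3](Br)=[CH:6][CH2:4][N:1]1C`. Its diene `[CH2:4]=[CH:6][C:3](=[CH2:7])Br` carries a bromo group on C3. The methyl member is `C[C:3]([CH:6]=[CH2:4])=[CH2:7].CC/[CH:5]=[N:1]/C>>CC[C@@H:5]1[CH2:7][C:3](C)=[CH:6][CH2:4][N:1]1C`. Its diene `C=CC(=C)C` carries a methyl group on that same carbon. The imine `CC/[CH:5]=[N:1]/C` is the partner in both, with an ethyl group on C5 and a methyl group on N1.

Now I read the bonds. Two bonds form: C7-C5 and C4-N1. I place the varied group next. C3 forms no new bond. C3 is joined to C7, and C7 is an end of the diene that takes a new bond. The group therefore sits next to a reacting atom. C3 is also joined to C6, and C6 to C4, so the other end of the diene lies two bonds from C3. I check the rest of the drawing. C7-C3 drops to a single bond. C6-C4 drops to a single bond. C3-C6 rises to a double bond. C5-N1 drops to a single bond. The product ring holds six atoms, and C3 is one of them.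

I have three questions. What does the swap of bromo for methyl do to the barrier? What happens at the bond next to the change, and at the one across the ring? Where does each member end?

I need energies now. The setting, unless another is named: electronic energy, ωB97M-V/def2-TZVP//B3LYP-D3(BJ)/def2-SVP, the gas phase, with a barrier measured from the separated molecules. In the calculation, from the bromo member to the methyl member the barrier in electronic energy above the separated molecules at ωB97M-V/def2-TZVP//B3LYP-D3(BJ)/def2-SVP in the gas phase goes up by 2.2 kcal/mol, from 25.3 kcal/mol to 27.5 kcal/mol.

I turn to the transition states, one at a time. In the bromo member the reacting atoms form a ring of six atoms, endo. In the methyl member the reacting atoms form a ring of six atoms, endo.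

Next come the bonds themselves. Charges are IAO charges and bond orders are Wiberg bond orders in the IAO basis, at B3LYP-D3(BJ)/def2-SVP. I take C7-C5 now, the new bond beside the varied group. How far has it come in each member? Then C4-N1, across the ring: how far has that one come? And what charges sit on C7, C4, C5 and N1? In the optimised structures, the two members are about the same in the share of its change in bond order that C7-C5 has made, the share of its change in bond order that C4-N1 has made, the charge on C7, the charge on C4, the charge on C5 and the charge on N1, all at the transition state.

I stay with the methyl member for a moment. Which of its two new bonds has come further? C4-N1 and C7-C5 are about equally far along at the transition state of the methyl member.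

Now the end of the step. Each product has its group on C3, and C3 holds the ring's double bond to C6. As computed, the reaction energy in electronic energy between the separate, relaxed molecules of the two sides at ωB97M-V/def2-TZVP//B3LYP-D3(BJ)/def2-SVP in the gas phase for the methyl member, -32.3 kcal/mol, is higher than that for the bromo member, -34.0 kcal/mol.

One question is left: what do the two barriers come to at B3LYP-D3(BJ)/def2-SVP? There, the barrier in electronic energy above the separated molecules at B3LYP-D3(BJ)/def2-SVP in the gas phase for the methyl member, 21.5 kcal/mol, is higher than that for the bromo member, 19.4 kcal/mol.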